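`C[Si](C)(C)O[C:4]1=[CH:6][C:1](=O)[C@@H:2]1C`

A: When someone quotes "the barrier" for this step, which number do they mean?

B: Let us begin with the structures, and the answer will come out of them. The reactant is drawn with a four-membered ring. Around that ring, C1 carries the carbonyl oxygen, C2 carries a methyl group and one hydrogen, C4 carries the trimethylsilyloxy group, and C6 carries one hydrogen. The reaction as drawn is `C[Si](C)(C)O[C:4]1=[CH:6][C:1](=O)[C@@H:2]1C>>C[Si](C)(C)O/[C:4](=[CH:2]/C)[CH:6]=[C:1]=O`. C1-C2 breaks, C1-C6 rises to a double bond, C4-C2 rises to a double bond, and C6-C4 drops to a single bond. The step drawn here, read from left to right, is an electrocyclic ring opening of a cyclobutenone to a vinylketene.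

Three questions are open. How high does the saddle point between these two structures stand? How far does that height move with the kind of energy? From where is it counted?

We need a convention to start with: barriers are counted from the reactant at its lowest located minimum; unless something else is named they are given in electronic energy, in the gas phase, at ωB97M-V/def2-TZVP//B3LYP-D3(BJ)/def2-SVP. On that footing, this step has a barrier of 30.6 kcal/mol in electronic energy above the reactant at its lowest located minimum at ωB97M-V/def2-TZVP//B3LYP-D3(BJ)/def2-SVP in the gas phase.

Now go through the kinds of energy one at a time. With the zero-point term included, the calculation has a barrier of 28.9 kcal/mol in electronic energy with zero-point energy above the reactant at its lowest located minimum at ωB97M-V/def2-TZVP//B3LYP-D3(BJ)/def2-SVP in the gas phase. Enthalpy is the next kind, and here the step shows a barrier of 28.9 kcal/mol in enthalpy above the reactant at its lowest located minimum at ωB97M-V/def2-TZVP//B3LYP-D3(BJ)/def2-SVP in the gas phase. Free energy comes after it, as a barrier of 28.9 kcal/mol in free energy (harmonic, 1 atm) above the reactant at its lowest located minimum at ωB97M-V/def2-TZVP//B3LYP-D3(BJ)/def2-SVP in the gas phase. Going from electronic energy to free energy (harmonic, 1 atm) at B3LYP-D3(BJ)/def2-SVP in the gas phase lowers the barrier, counted from the reactant at its lowest located minimum, by 1.7 kcal/mol.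

The low modes are the next thing to treat. In the treatment after Grimme, each vibration's entropy lies between that of a harmonic oscillator and that of a free rotor, the softer vibrations lying closer to the rotor, while zero-point energy and enthalpy stay harmonic. Applied to this step, that treatment brings a barrier of 28.9 kcal/mol in free energy (low modes after Grimme, 1 atm) above the reactant at its lowest located minimum at ωB97M-V/def2-TZVP//B3LYP-D3(BJ)/def2-SVP in the gas phase.

The standard state is the last setting on our way. For the harmonic treatment, the step then has a barrier of 28.9 kcal/mol in free energy (harmonic, 1 M) above the reactant at its lowest located minimum at ωB97M-V/def2-TZVP//B3LYP-D3(BJ)/def2-SVP in the gas phase. The Grimme treatment answers with a barrier of 28.9 kcal/mol in free energy (low modes after Grimme, 1 M) above the reactant at its lowest located minimum at ωB97M-V/def2-TZVP//B3LYP-D3(BJ)/def2-SVP in the gas phase.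

That leaves the starting point. Only one reactant molecule is drawn, so there are no two partners to hold apart. The minimum at the reactant end of the path is a starting point of its own, and the count from there comes to a barrier of 30.6 kcal/mol in electronic energy above the minimum at the reactant end of the path at ωB97M-V/def2-TZVP//B3LYP-D3(BJ)/def2-SVP in the gas phase.

Finally, consider where the step leads. The step has a 4.7 kcal/mol reaction energy in electronic energy between the minima at the two ends of the path at B3LYP-D3(BJ)/def2-SVP in the gas phase. It also shows a 6.2 kcal/mol reaction energy in electronic energy between the minima at the two ends of the path at ωB97M-V/def2-TZVP//B3LYP-D3(BJ)/def2-SVP in the gas phase.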